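Which number do I give when someone asks for "the barrier" of this step?

Start with the bonds, read straight off the drawing: `CC(=O)O[C:3]1=[CH:2][C:6](=O)[C@H:8]1C>>CC(=O)O/[C:3]([CH:2]=[C:6]=O)=[CH:8]\C`. C6-C8 breaks. C2-C3 drops to a single bond. C6-C2 rises to a double bond, and C3-C8 rises to a double bond as well. Now look at what carries those bonds. The molecule on the left holds a four-membered ring. Going round it, we meet C3, C2, C6 and C8, and C8 closes back onto C3. The acetoxy group stands on C3, C6 bears the carbonyl oxygen, and C8 bears the methyl group and a hydrogen. On the right the ring is gone. The chain now runs from the methyl group through C8, C3 and C2 to C6, and C6 holds its oxygen by a double bond.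

As drawn, from left to right, this step is an electrocyclic ring opening of a cyclobutenone to a vinylketene.

Several correct numbers can be quoted for one saddle point, and the open matters go best as questions. How high is the saddle point above the reactant? Does that figure stay put when other levels of theory are applied to the same structures? And what happens once a continuum medium surrounds the molecule?

We need a starting convention: what follows is electronic energy at ωB97M-V/def2-TZVP on geometries from B3LYP-D3(BJ)/def2-SVP in the gas phase, with each barrier counted from the reactant at its lowest located minimum, wherever nothing else is named. The ring opening faces a barrier that comes to 26.6 kcal/mol in electronic energy above the reactant at its lowest located minimum at ωB97M-V/def2-TZVP//B3LYP-D3(BJ)/def2-SVP in the gas phase.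

Now for the second question, where the structures stay fixed and only the energy evaluation is new. Level after level on the same structures (the saddle point and the minima on both sides, from B3LYP-D3(BJ)/def2-SVP), the barrier in electronic energy above the reactant at its lowest located minimum in the gas phase reads 23.0 kcal/mol at B3LYP-D3(BJ)/def2-SVP, 25.9 kcal/mol at PBE0-D3(BJ)/def2-SVP, 28.3 kcal/mol at ωB97X-D/def2-SVP and 26.6 kcal/mol at ωB97M-V/def2-TZVP. Two of those readings can also be set against the level that supplied the geometries. In electronic energy in the gas phase, the change from B3LYP-D3(BJ)/def2-SVP to PBE0-D3(BJ)/def2-SVP//B3LYP-D3(BJ)/def2-SVP raises the barrier, counted from the reactant at its lowest located minimum, by 2.9 kcal/mol. In the same comparison, in electronic energy in the gas phase, the change from B3LYP-D3(BJ)/def2-SVP to ωB97X-D/def2-SVP//B3LYP-D3(BJ)/def2-SVP raises the barrier, counted from the reactant at its lowest located minimum, by 5.3 kcal/mol.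

The third question remains, and here the calculation offers two continuum models for each of two solvents. With the first solvent, the barrier, counted from the reactant at its lowest located minimum, rises by 2.1 kcal/mol on the way from the gas phase into a conductor-like polarizable continuum model of acetonitrile, at B3LYP-D3(BJ)/def2-SVP, in electronic energy. Under a second model of the same solvent, the barrier, counted from the reactant at its lowest located minimum, rises by 2.5 kcal/mol on the way from the gas phase into the SMD (solvation model based on density) continuum model of acetonitrile, at B3LYP-D3(BJ)/def2-SVP, in electronic energy. Turning to the other solvent, the barrier, counted from the reactant at its lowest located minimum, rises by 1.1 kcal/mol on the way from the gas phase into a conductor-like polarizable continuum model of toluene, at B3LYP-D3(BJ)/def2-SVP, in electronic energy. With its second model, the barrier, counted from the reactant at its lowest located minimum, rises by 1.7 kcal/mol on the way from the gas phase into the SMD (solvation model based on density) continuum model of toluene, at B3LYP-D3(BJ)/def2-SVP, in electronic energy.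

That leaves the question of where the step leads, from the ring to the open chain. The step has a 0.1 kcal/mol reaction energy in electronic energy between the minima at the two ends of the path at B3LYP-D3(BJ)/def2-SVP in the gas phase. The opening shows a 2.0 kcal/mol reaction energy in electronic energy between the minima at the two ends of the path at ωB97M-V/def2-TZVP//B3LYP-D3(BJ)/def2-SVP in the gas phase.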